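Look at the structures, and start with the groups on the reacting atoms: `C[N-:9][N+:2]#[C:4]C(F)(F)F.CNC(=O)[CH:6]=[CH2:8]>>CNC(=O)[C@@H:6]1[N:9](C)[N:2]=[C:4](C(F)(F)F)[CH2:8]1`. The step drawn here, read from left to right, is a 1,3-dipolar cycloaddition of a nitrile imine to an alkene.

What do you see on the left? One molecule is an open chain of C4, N2 and N9. C4 carries a trifluoromethyl group and is triple-bonded to N2, which bears a formal positive charge, while N9 bears a formal negative charge and a methyl group. The other molecule is an amide with a terminal double bond. C8 is its methylene end, and C6 carries one hydrogen and the amide carbonyl carbon, whose nitrogen bears a methyl group and a hydrogen.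

And on the right? You have a single molecule built on a five-membered ring of C6, N9, N2, C4 and C8. Which bonds are new? C4-C8 forms, and N9-C6 forms. Which are gone? The triple bond C4-N2 is replaced by a double bond, and C8-C6 drops to a single bond. The product has no formal charges on N2 or N9. C6 is a stereocentre there, drawn as one configuration.

Both levels are run on one set of geometries, from B3LYP-D3(BJ)/def2-SVP; reaction energies are differences between the separate, relaxed molecules of the two sides; electronic energies in the gas phase are used throughout. For this step the calculation gives a reaction energy of -71.7 kcal/mol at B3LYP-D3(BJ)/def2-SVP and of -64.0 kcal/mol at B3LYP-D3(BJ)/def2-TZVP; that is a shift of +7.7 kcal/mol. Among the 323 steps counted for this class, shifts run from +5.8 kcal/mol to +9.1 kcal/mol in eight cases of ten, with a median of +6.8 kcal/mol; this step is among those counted and lies inside that span. With a further step of this class in hand, add 6.8 kcal/mol to the value at B3LYP-D3(BJ)/def2-SVP, and the result estimates that step's reaction energy at B3LYP-D3(BJ)/def2-TZVP, usually to within 2.3 kcal/mol, as far as that span reaches from the median; what the margin covers is the shift's spread among the counted steps, not the error of either level. This step by the rule: -71.7 kcal/mol plus 6.8 kcal/mol comes to -64.9 kcal/mol, against -64.0 kcal/mol at B3LYP-D3(BJ)/def2-TZVP, 0.9 kcal/mol away, inside the margin.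

How often such an estimate holds was counted on some computed cases of the class; for further cases it may hold less often.

This step's reaction energy is better taken from ωB97M-V/def2-TZVP, which on the same geometries gives -76.3 kcal/mol.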